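`FC(F)(F)[C:6]1=[C:1](C(F)(F)F)[C@@:2]2(C3OCCO3)O[C@@H:7]1[CH:3]=[CH:5]2>>FC(F)(F)[c:6]1[c:1](C(F)(F)F)[c:2](C2OCCO2)o[cH:7]1.[CH:5]#[CH:3]`

`FC(F)[C@@:2]12O[C@@H:7]([CH:3]=[CH:5]1)[C:6](C(F)(F)F)=[C:1]2C(F)(F)F>>FC(F)[c:2]1o[cH:7][c:6](C(F)(F)F)[c:1]1C(F)(F)F.[CH:5]#[CH:3]`

Taken from left to right as drawn, the one reaction is a retro-Diels-Alder loss of an alkyne from a 7-oxanorbornadiene to a furan and so is the other.

The 1,3-dioxolan-2-yl member and the difluoromethyl member share one frame and one small product. Each left-hand side holds a single bicyclic molecule: a six-membered carbon ring of C1, C2, C5, C3, C7 and C6, bridged across C2 and C7 by an oxygen atom, with a trifluoromethyl group on C1 and another on C6. This ring has one double bond between C1 and C6 and another between C3 and C5. Each right-hand side holds two molecules: a furan, whose five-membered ring consists of C2, C1, C6, C7 and the oxygen atom, and ethyne, made of C3 and C5.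

Two bonds break, C2-C5 and C7-C3, and no bond forms between atoms that are unbonded on the left-hand side. In the furan written with alternating bonds, C2-C1 rises to a double bond, C6-C7 rises to a double bond and C1-C6 drops to a single bond. C3-C5, double on the left-hand side, is triple on the right-hand side.

The one group that is changed stands on C2: a 1,3-dioxolan-2-yl group in the 1,3-dioxolan-2-yl member, a difluoromethyl group in the difluoromethyl member. On the left-hand side, this group sits on an atom of a breaking bond, C2-C5. On the right-hand side, its carbon neighbour C2 is a furan ring atom bonded to the oxygen atom and to C1.

Lower means more negative or less positive, and a lower member is named only where the two differ by more than 1.0 kcal/mol; right-hand side less left-hand side, taken between the separate, relaxed molecules of the two sides: that is either member's reaction energy; reactants and products keep the structures optimised at B3LYP-D3(BJ)/def2-SVP, where their harmonic frequencies are computed as well; only the kind of energy changes; level and medium stay B3LYP-D3(BJ)/def2-SVP and the gas phase; each free energy is that of ideal gases at 1 atm and 298.15 K; where one molecule becomes two, vibration is traded for the free motion of a further molecule, and the entropy so gained puts the reaction energy in free energy below the electronic one.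

For the reaction energy in electronic energy the calculation returns 16.2 kcal/mol for the 1,3-dioxolan-2-yl member and 18.1 kcal/mol for the difluoromethyl member, so that the 1,3-dioxolan-2-yl member lies 1.9 kcal/mol lower.

In free energy, 2.5 kcal/mol is computed as the reaction energy of the 1,3-dioxolan-2-yl member, 2.8 kcal/mol as that of the difluoromethyl member; the two differ by 0.3 kcal/mol: too close to call.

Subtracting the 1,3-dioxolan-2-yl member's reaction energy from the difluoromethyl member's gives the energy of a formal exchange: the difluoromethyl member's reaction forwards, the 1,3-dioxolan-2-yl member's backwards.

The shifts from electronic energy to free energy are -13.7 kcal/mol (the 1,3-dioxolan-2-yl member) and -15.3 kcal/mol (the difluoromethyl member); the difference reads +1.9 kcal/mol in electronic energy and +0.3 kcal/mol in free energy and so changes by 1.6 kcal/mol.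

From 157 reactions of this class 202 pairs were formed and counted: the median sizes are 15.3 kcal/mol for the shift of a reaction energy and 0.3 kcal/mol for the change of a difference; in eight pairs out of ten the change stays at 1.3 kcal/mol or less; 108 pairs can be ranked in electronic energy, and in free energy the ranking is unchanged in 94, reversed in none and lost, as too close, in 14; this pair is part of that count.

If the pair is a new one of this class, take the difference as it stands in electronic energy and use that value in free energy: eight pairs out of ten stay within 1.3 kcal/mol; the lower member stays the lower in 94 of 108 pairs that can be ranked; for a single reaction energy the median shift is 15.3 kcal/mol, two times the difference's 0.3 kcal/mol or more; whether the harmonic treatment is right in itself, these counts do not say.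

In this pair the difference changes by 1.6 kcal/mol, outside the rule's 1.3 kcal/mol; the 1,3-dioxolan-2-yl member lies lower in electronic energy, while in free energy no lower member can be named.

How often such an estimate holds was counted on some computed cases of the class; for further cases it may hold less often.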